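What do people mean by "the barrier" of a reaction, when one saddle point can be quoted as several numbers?

Let us start with the bonds in `C[C:2](Cl)=[C:9]=O.COC(=O)OC[CH:8]=[O:3]>>COC(=O)OC[C@@H:8]1[C@@:2](C)(Cl)[C:9](=O)[O:3]1`. C2-C8 is a new bond, and C9-O3 is a new bond. C2-C9 drops to a single bond, and C8-O3 drops to a single bond. The atoms C2 and C9 come from `C[C:2](Cl)=[C:9]=O`, while C8 and O3 come from `COC(=O)OCC=O`. The chlorine and the methyl group stay on C2. The product, `COC(=O)OC[C@H]1OC(=O)[C@]1(C)Cl`, carries a four-membered ring.

Now keep that one saddle point in view and ask four questions. How high does it stand in bare electronic energy? Where does it stand in each further kind of energy? What do other levels of theory make of the same geometries? What happens in a continuum solvent?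

We need a convention before any number: energies are given in electronic energy at ωB97M-V/def2-TZVP//B3LYP-D3(BJ)/def2-SVP in the gas phase, unless something else is named, and a barrier is counted from the separated molecules. On that footing, the calculation assigns this step a barrier of 24.8 kcal/mol in electronic energy above the separated molecules at ωB97M-V/def2-TZVP//B3LYP-D3(BJ)/def2-SVP in the gas phase.

What happens once zero-point energy enters? The step then shows a barrier of 25.5 kcal/mol in electronic energy with zero-point energy above the separated molecules at ωB97M-V/def2-TZVP//B3LYP-D3(BJ)/def2-SVP in the gas phase. Put as a shift, going from electronic energy to electronic energy with zero-point energy at B3LYP-D3(BJ)/def2-SVP in the gas phase moves the barrier, counted from the separated molecules, by 0.7 kcal/mol, which counts as about the same.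

And the enthalpy? Here the saddle point stands at a barrier of 24.9 kcal/mol in enthalpy above the separated molecules at ωB97M-V/def2-TZVP//B3LYP-D3(BJ)/def2-SVP in the gas phase. Seen as a shift, going from electronic energy to enthalpy at B3LYP-D3(BJ)/def2-SVP in the gas phase moves the barrier, counted from the separated molecules, by 0.2 kcal/mol, which counts as about the same.

Then comes the free energy. The free energy of activation is the free energy of the saddle point minus that of the starting molecules, each in the chosen standard state. For this step the harmonic treatment yields a barrier of 38.7 kcal/mol in free energy (harmonic, 1 atm) above the separated molecules at ωB97M-V/def2-TZVP//B3LYP-D3(BJ)/def2-SVP in the gas phase. As a shift, going from electronic energy to free energy (harmonic, 1 atm) at B3LYP-D3(BJ)/def2-SVP in the gas phase raises the barrier, counted from the separated molecules, by 13.9 kcal/mol.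

What does the treatment of the low modes do? With that treatment the step has a barrier of 39.6 kcal/mol in free energy (low modes after Grimme, 1 atm) above the separated molecules at ωB97M-V/def2-TZVP//B3LYP-D3(BJ)/def2-SVP in the gas phase. The matching shift is this: going from electronic energy to free energy (low modes after Grimme, 1 atm) at B3LYP-D3(BJ)/def2-SVP in the gas phase raises the barrier, counted from the separated molecules, by 14.8 kcal/mol.

What about the standard state? The harmonic route now ends at a barrier of 36.8 kcal/mol in free energy (harmonic, 1 M) above the separated molecules at ωB97M-V/def2-TZVP//B3LYP-D3(BJ)/def2-SVP in the gas phase. The route with treated low modes ends at a barrier of 37.7 kcal/mol in free energy (low modes after Grimme, 1 M) above the separated molecules at ωB97M-V/def2-TZVP//B3LYP-D3(BJ)/def2-SVP in the gas phase. Going from electronic energy to free energy (harmonic, 1 M) at B3LYP-D3(BJ)/def2-SVP in the gas phase raises the barrier, counted from the separated molecules, by 12.0 kcal/mol. Going from electronic energy to free energy (low modes after Grimme, 1 M) at B3LYP-D3(BJ)/def2-SVP in the gas phase raises the barrier, counted from the separated molecules, by 12.9 kcal/mol.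

Let us go back to electronic energy and keep the geometries. The barrier in electronic energy above the separated molecules in the gas phase, always with the saddle point and the minima on both sides as optimised at B3LYP-D3(BJ)/def2-SVP, comes to 20.1 kcal/mol at B3LYP-D3(BJ)/def2-SVP, 22.2 kcal/mol at M06-2X/6-31G(d), 25.5 kcal/mol at M06-2X/def2-TZVP, 28.0 kcal/mol at ωB97X-D/def2-TZVP and 24.8 kcal/mol at ωB97M-V/def2-TZVP. Set against B3LYP-D3(BJ)/def2-SVP, M06-2X/6-31G(d)//B3LYP-D3(BJ)/def2-SVP raises the barrier, counted from the separated molecules, by 2.1 kcal/mol, both in electronic energy in the gas phase. Set against B3LYP-D3(BJ)/def2-SVP, M06-2X/def2-TZVP//B3LYP-D3(BJ)/def2-SVP raises the barrier, counted from the separated molecules, by 5.5 kcal/mol, both in electronic energy in the gas phase. Set against B3LYP-D3(BJ)/def2-SVP, ωB97X-D/def2-TZVP//B3LYP-D3(BJ)/def2-SVP raises the barrier, counted from the separated molecules, by 7.9 kcal/mol, both in electronic energy in the gas phase.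

Solvent comes at the end, with two solvents and two continuum models for each. Going from the gas phase to a conductor-like polarizable continuum model of acetonitrile at B3LYP-D3(BJ)/def2-SVP, in electronic energy, raises the barrier, counted from the separated molecules, by 2.4 kcal/mol. Going from the gas phase to the SMD (solvation model based on density) continuum model of acetonitrile at B3LYP-D3(BJ)/def2-SVP, in electronic energy, raises the barrier, counted from the separated molecules, by 2.4 kcal/mol.

The second solvent gets the same treatment. Going from the gas phase to a conductor-like polarizable continuum model of toluene at B3LYP-D3(BJ)/def2-SVP, in electronic energy, raises the barrier, counted from the separated molecules, by 1.3 kcal/mol. Going from the gas phase to the SMD (solvation model based on density) continuum model of toluene at B3LYP-D3(BJ)/def2-SVP, in electronic energy, raises the barrier, counted from the separated molecules, by 1.7 kcal/mol.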